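Start with the bonds, and read them from `O=[C:1]=[C:8](F)F.CC[C:6]#[C:7]C(C)=O>>CC[C:6]1=[C:7](C(C)=O)[C:1](=O)[C:8]1(F)F`: C8-C6 forms and C1-C7 forms. What else changes in the drawing? C8-C1 drops to a single bond, and C7-C6 is drawn triple on the left and double on the right. C8 brings its two fluorines along, C7 carries the acetyl group and C6 the ethyl group. The product `CCC1=C(C(C)=O)C(=O)C1(F)F` carries a four-membered ring. The step drawn here, read from left to right, is a [2+2] cycloaddition of a ketene with an alkyne to a cyclobutenone.

Now the questions for today. How high is the barrier of this step? And when somebody quotes you that barrier, what kind of energy is it, and what is it counted from? One saddle point can carry several correct numbers, and we will go through them in order.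

We need a convention to begin with: energies are given in electronic energy at ωB97M-V/def2-TZVP//B3LYP-D3(BJ)/def2-SVP in the gas phase and a barrier is counted from the separated molecules, unless something else is named. On that footing our step has a barrier that comes to 4.7 kcal/mol above the separated molecules, in electronic energy at ωB97M-V/def2-TZVP//B3LYP-D3(BJ)/def2-SVP in the gas phase. That is the bare electronic energy, the starting line for what comes next.

What do you put on top of it? Zero-point energy is the energy of vibration that a molecule keeps even in its lowest quantum state. With that term included, the calculation finds a barrier that comes to 5.2 kcal/mol above the separated molecules, in electronic energy with zero-point energy at ωB97M-V/def2-TZVP//B3LYP-D3(BJ)/def2-SVP in the gas phase. Enthalpy is the next kind, and there you read a barrier that comes to 4.9 kcal/mol above the separated molecules, in enthalpy at ωB97M-V/def2-TZVP//B3LYP-D3(BJ)/def2-SVP in the gas phase. Go on to free energy, and you meet a barrier that comes to 17.5 kcal/mol above the separated molecules, in free energy (harmonic, 1 atm) at ωB97M-V/def2-TZVP//B3LYP-D3(BJ)/def2-SVP in the gas phase. What happens when the low modes are treated differently? You get a barrier that comes to 18.4 kcal/mol above the separated molecules, in free energy (low modes after Grimme, 1 atm) at ωB97M-V/def2-TZVP//B3LYP-D3(BJ)/def2-SVP in the gas phase. And the standard state? Keep those low modes, change the standard state, and you arrive at a barrier that comes to 16.5 kcal/mol above the separated molecules, in free energy (low modes after Grimme, 1 M) at ωB97M-V/def2-TZVP//B3LYP-D3(BJ)/def2-SVP in the gas phase. With the harmonic treatment at that standard state, the saddle point carries a barrier that comes to 15.6 kcal/mol above the separated molecules, in free energy (harmonic, 1 M) at ωB97M-V/def2-TZVP//B3LYP-D3(BJ)/def2-SVP in the gas phase.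

Now the other question: from where do you count? Everything so far started from the separated molecules. The two partners can also meet in a complex, and that minimum at the reactant end of the path is a starting point of its own. Take it as your zero, and you find a barrier that comes to 8.1 kcal/mol above the complex of the two partners, in electronic energy at ωB97M-V/def2-TZVP//B3LYP-D3(BJ)/def2-SVP in the gas phase. For free energy the same zero gives a barrier that comes to 9.7 kcal/mol above the complex of the two partners, in free energy (low modes after Grimme, 1 M) at ωB97M-V/def2-TZVP//B3LYP-D3(BJ)/def2-SVP in the gas phase. How far apart do the two zeros lie? Counted from the complex of the two partners the barrier in electronic energy at B3LYP-D3(BJ)/def2-SVP in the gas phase is 5.9 kcal/mol higher than counted from the separated molecules. One caution: in a basis of this size each partner borrows the other's basis functions once the two are close, which lowers the complex and the transition state by a few kcal/mol against the separated molecules (basis-set superposition).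

Where does the step lead? The path shows a reaction energy of -70.2 kcal/mol between the minima at the two ends of the path, in electronic energy at B3LYP-D3(BJ)/def2-SVP in the gas phase. The step ends on a reaction energy of -71.8 kcal/mol between the minima at the two ends of the path, in electronic energy at ωB97M-V/def2-TZVP//B3LYP-D3(BJ)/def2-SVP in the gas phase.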